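A: The forecaster could see the two drawn structures, the list of bonds that change, and the method. It saw no number of the calculation. The reactant is `C[C:1]1([CH3:2])[C:8](=O)[C@@:9]1(C)N`, a three-membered ring made of C1, C8 and C9, with the carbonyl oxygen on C8, two methyl groups on C1, and a methyl and an amino group on C9.

B: And the product?

A: It is `C/[C:1]([C:8](=O)[CH3:2])=[C:9](\C)N`, an open chain. Between the two pictures C2-C1 breaks, C8-C9 breaks and C2-C8 forms. C1-C9 rises to a double bond. The reacting atoms C1, C2, C8 and C9 make a ring of four at the saddle point.

B: What did the forecaster make of that?

A: The forecaster reasoned that opening the small ring and conjugating the amino group with the new double bond and the acetyl carbonyl should release much energy. It thought that the substituents would all help the required motion. The forecaster argued that a methyl group should migrate reluctantly, and that a methyl bridging two ring carbons would be awkward. It therefore expected a barrier of middling height.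

B: And the look of the transition state?

A: The forecaster reasoned that so strong a release of energy should put the transition state close to the reactant. It expected the migrating methyl to be still distant from the carbonyl carbon. It expected the ring bond to be only moderately stretched, with the opening to come afterwards.

B: Then the geometry. What does the saddle point look like?

A: The calculation gives 2.22 Å for C2-C1 and 1.63 Å for C8-C9 and 1.74 Å for C2-C8 at the transition state.

B: How do the two breaking bonds compare in bond order?

A: A word on definitions: the charges are IAO charges and the bond orders are of Wiberg's kind, in the IAO basis, at B3LYP-D3(BJ)/def2-SVP on the data set's geometries. On the two breaking bonds: the bond order of C2-C1 at the transition state, 0.28, is smaller than that of C8-C9, 0.71. The calculation also gives a C2-C8 bond order of 0.62 at the transition state and a C1-C9 bond order of 1.04.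

B: How far has each bond changed?

A: In shares of the change: C2-C1 has made 72% of its change in bond order, and C8-C9 has made 23% of its change in bond order. For the new bond, C2-C8 has made 62% of its change in bond order. As an average, on average the three forming and breaking bonds stand at 53% of their change in bond order.

B: Is there any charge on the migrating carbon?

A: The calculation finds a charge of -0.38 e on C2 and a charge of 0.29 e on C8.

B: Now the energies. Which convention applies?

A: The convention is this: unless something else is named, an energy here is an electronic energy at B3LYP-D3/TZVP in the gas phase, and a barrier is counted from the reactant as the data set optimised it on its own. The RGD1 data set reports no path followed from this saddle point at a DFT level; it assigned the saddle point to this reaction with a trained classifier; the energies, at B3LYP-D3/TZVP, are the set's own, and the bond orders and charges are ours, at B3LYP-D3(BJ)/def2-SVP on the set's geometries. The data set lists this step in the opposite direction: the side told here as the reactant is the one that it lists as the product, and the barrier told here is counted from the data set's own energies of the saddle point and of that side.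

B: How high is the barrier?

A: The calculation gives a 74.3 kcal/mol barrier in electronic energy at B3LYP-D3/TZVP in the gas phase (above the reactant as the data set optimised it on its own).

B: And the balance between the two sides?

A: The calculation gives a reaction energy in electronic energy at B3LYP-D3/TZVP in the gas phase (between the molecules of the two sides, each as the data set optimised it on its own) that comes to -42.0 kcal/mol. For the way back it gives a 116.4 kcal/mol reverse barrier in electronic energy at B3LYP-D3/TZVP in the gas phase (above the product as the data set optimised it on its own).

B: Then the verdicts, one by one. The barrier?

A: On the barrier: the blind forecast of 34.0 kcal/mol for the barrier in electronic energy at B3LYP-D3/TZVP in the gas phase (above the reactant as the data set optimised it on its own) was 40.3 kcal/mol too low.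

B: The position of the transition state?

A: On its position: the blind forecast that the transition state would be early does not hold: this is a central transition state.

B: The ring bond?

A: On C8-C9: the blind forecast of 1.80 Å for C8-C9 at the transition state was 0.17 Å too long.

B: And the new bond?

A: On C2-C8: the forecast of 2.15 Å for C2-C8 was 0.41 Å too long.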